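I start with what is drawn. In `[H]/N=[CH:7]/[O:9]C`, C7 carries a hydrogen, a double bond to the nitrogen of the imine, and a single bond to O9. O9 carries a methyl group on its other side. In `C=[C:8]=[O:5]`, C8 is the middle carbon of the ketene. It has a double bond to O5 and a double bond to a terminal methylene.

Now the product, `[H]/N=[CH:7]/[O:5][C:8](=C)[O:9]C`. O5 sits between C7 and C8. O9, still with its methyl, sits on C8. The methylene remains doubly bonded to C8.

I list the changes. C8-O9 forms. C7-O5 forms. C7-O9 breaks. C8-O5 drops to a single bond. The ketene has slipped into the bond between C7 and the methoxy oxygen.

I count the reacting atoms: C7, O9, C8, O5. At the saddle point they form a ring of four atoms.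

Next I need energies, and first the convention. For everything below, the level is B3LYP-D3(BJ)/def2-SVP in the gas phase and the energies are given in electronic energy, unless something else is named; a barrier is counted from the separated molecules. The saddle point and the minima were optimised there; every other level is a single point on those structures.

How high is the barrier at each level? By how much does each of the other two levels shift it?

Barriers come before shifts. In the calculation, with the saddle point and the minima on both sides kept as optimised at B3LYP-D3(BJ)/def2-SVP, the barrier in electronic energy above the separated molecules in the gas phase comes to 46.0 kcal/mol at B3LYP-D3(BJ)/def2-SVP, 49.4 kcal/mol at M06-2X/def2-TZVP and 48.4 kcal/mol at ωB97M-V/def2-TZVP.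

Now the shifts against the geometry's own level, in the same order. As the computed difference has it, set against B3LYP-D3(BJ)/def2-SVP, M06-2X/def2-TZVP//B3LYP-D3(BJ)/def2-SVP raises the barrier, counted from the separated molecules, by 3.4 kcal/mol, both in electronic energy in the gas phase.

Then the remaining level: set against B3LYP-D3(BJ)/def2-SVP, ωB97M-V/def2-TZVP//B3LYP-D3(BJ)/def2-SVP raises the barrier, counted from the separated molecules, by 2.4 kcal/mol, both in electronic energy in the gas phase.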